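What does the step `C1C[N+:8]([O-:5])=[CH:4]C1.C[C:3](C(F)(F)F)=[O:1]>>C[C@@:3]1(C(F)(F)F)[O:5][N:8]2CCC[C@@H:4]2[O:1]1` make of its two molecules, and which bonds are new on the product side and which are gone?

On the left stand two separate molecules. In `C1C[N+:8]([O-:5])=[CH:4]C1` the oxygen O5 sits on the ring nitrogen N8, N8 bears the formal positive charge, O5 bears the formal negative charge, and N8 is double-bonded to C4, a ring carbon with one hydrogen. In `C[C:3](C(F)(F)F)=[O:1]` the carbonyl carbon C3 bears a methyl group and a trifluoromethyl group and is double-bonded to O1.

As drawn, from left to right, this step is a 1,3-dipolar cycloaddition of a nitrone to a carbonyl group.

The nitrone is a five-membered ring of one nitrogen and four carbons. On the right stands one molecule, `C[C@@:3]1(C(F)(F)F)[O:5][N:8]2CCC[C@@H:4]2[O:1]1`. Two bonds form: C4-O1 and O5-C3. C4-N8 drops to a single bond, and O1-C3 drops to a single bond. The formal charges on N8 and O5 are gone. The product has two five-membered rings, one of them new, holding two oxygens, a nitrogen and two carbons. These rings share the bond C4-N8. C3 now bears the two oxygens O1 and O5, and C4 bears O1 and N8. C3 and C4 are both stereocentres, and the product is drawn as one stereoisomer.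

Both reaction energies are taken between the separate, relaxed molecules of the two sides, the reactant side's energy being taken off the product side's; in this class two molecules become one; energies, geometries and harmonic frequencies alike come from B3LYP-D3(BJ)/def2-SVP, gas phase; each species counts as an ideal gas at 1 atm, 298.15 K. This step's reaction energy is -21.9 kcal/mol in electronic energy and -3.5 kcal/mol in free energy: a correction of +18.4 kcal/mol. By itself the entropy term is +15.7 kcal/mol: of two molecules' translation and rotation only one molecule's is left in the product; zero-point energy and thermal enthalpy make up the other +2.7 kcal/mol of the correction. Class aside, over 22,021 computed steps in which two molecules become one, none larger than 28 non-hydrogen atoms, the median of the corrections is +18.1 kcal/mol and four in five fall between +16.1 kcal/mol and +19.7 kcal/mol; without a class to go by, the estimate is the electronic reaction energy plus 18.1 kcal/mol, give or take 2.0 kcal/mol. That count is mostly of cycloadditions, though, and a whole class of any kind can lie outside its margin, often at about 15 kcal/mol. The 36 steps counted for this class have their median correction at +18.1 kcal/mol, and four in five of the corrections lie between +17.3 kcal/mol and +18.7 kcal/mol; this step lies inside that range. For a further step of the class: add 18.1 kcal/mol to its electronic reaction energy to obtain the one in free energy; margin 0.8 kcal/mol, that range's farthest reach from its median; the two margins come from how far the corrections scatter; the error of the level itself is in neither. For this step the count of molecules alone leads to -3.8 kcal/mol, the calculation to -3.5 kcal/mol: a gap of 0.3 kcal/mol, inside the count's margin of 2.0 kcal/mol. With the class's median instead, -21.9 kcal/mol plus 18.1 kcal/mol makes -3.8 kcal/mol, 0.3 kcal/mol away from the computed -3.5 kcal/mol, inside the class's margin of 0.8 kcal/mol; here the two rules come equally near.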